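Here is the step, and read the labels with me as we go: `CCOc1ccc(-[c:5]2[n:9][s:1][c:8](=O)[o:6]2)o1>>CCOc1ccc([C:5]#[N+:9][S-:1])o1.O=[C:8]=[O:6]`. The step drawn here, read from left to right, is a loss of carbon dioxide from a 1,3,4-oxathiazol-2-one to a nitrile sulfide. Which bonds have to go? C5-O6 and S1-C8 break, and both are bonds of the ring that carries the labels. Which bonds are new? Between atoms that start apart, none: every bond on the right joins a pair already bonded on the left. Now look at the left side. You have one molecule with two five-membered rings, a furan and the oxathiazolone, and the ethoxy group and the oxathiazolone stand on the two furan carbons next to the furan oxygen. In the oxathiazolone, C5 carries the furan ring and is bonded to N9 and O6, while C8 is bonded to S1 and O6 and bears the carbonyl oxygen outside the ring. What do you find on the right? Two molecules. One is the nitrile sulfide, an open chain running from the furan carbon through C5 and N9 to S1, with a formal positive charge on N9 and a formal negative charge on S1. There, C5-N9 is drawn as a triple bond. The other is carbon dioxide, in which C8 holds O6 and the carbonyl oxygen. C8-O6 rises to a double bond. All energies are electronic energies in the gas phase; the geometries come from B3LYP-D3(BJ)/def2-SVP and stay the same at both levels; a reaction energy is the difference between the separate, relaxed molecules of the two sides. The reaction energy of this step is 16.3 kcal/mol at M06-2X/def2-TZVP, 20.9 kcal/mol at ωB97M-V/def2-TZVP: the reaction energy shifts by +4.6 kcal/mol. For this class (261 counted steps), the shift has a median of +4.7 kcal/mol, eight of ten from +4.4 kcal/mol to +5.0 kcal/mol; this step, one of those counted, lies inside that span. With a further step of this class in hand, its reaction energy at M06-2X/def2-TZVP plus 4.7 kcal/mol stands for the one at ωB97M-V/def2-TZVP, give or take 0.3 kcal/mol (how far the span above reaches from its median); the margin tells how well the one level can stand in for the other in this class, not how accurate either is. On this step: 16.3 kcal/mol plus 4.7 kcal/mol gives 21.0 kcal/mol, where ωB97M-V/def2-TZVP gives 20.9 kcal/mol, a gap of 0.1 kcal/mol, inside the margin.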